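Take a look at the board with me. Here is the first reaction: `CC/[CH:3]=[CH:1]/[CH:4]=[CH2:2].FC(F)[CH:7]=[O:6]>>CC[C@H:3]1[CH:1]=[CH:4][CH2:2][O:6][C@H:7]1C(F)F`. What sits on the reacting atoms? C3 carries an ethyl group, C2 is a bare methylene end, and the carbonyl carbon C7 bears a difluoromethyl group. Two bonds form, C3-C7 and C2-O6, and a ring of six atoms closes. C1-C4 rises to a double bond, C3-C1 and C4-C2 drop to single bonds, and C7-O6 drops to a single bond.

Now make one change. Keep the diene and put a 2-chlorophenyl group in place of the difluoromethyl group, which gives the aldehyde `[O:6]=[CH:7]c1ccccc1Cl`. You have changed a group standing directly on C7, an atom that gains a bond.

What would you predict from the structures alone? The forecaster reasoned that the difluoromethyl group would pull density from the carbonyl and make C7 more electrophilic. It expected the ring of the 2-chlorophenyl group to be a milder acceptor. It also expected conjugation with the carbonyl to steady the aldehyde and to be partly lost at the transition state. The forecaster concluded that the difluoromethyl member would have the lower barrier, and it guessed a definite gap between the two.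

The level is ωB97M-V/def2-TZVP//B3LYP-D3(BJ)/def2-SVP in the gas phase, the energies are given in electronic energy and a barrier is counted from the separated molecules, unless something else is named. The ranking of the two members comes first: the blind forecast that the difluoromethyl member would have the lower barrier holds: the barrier in electronic energy above the separated molecules at ωB97M-V/def2-TZVP//B3LYP-D3(BJ)/def2-SVP in the gas phase for the 2-chlorophenyl member, 24.9 kcal/mol, is higher than that for the difluoromethyl member, 20.2 kcal/mol. As for the size of the gap, the blind forecast of 4.0 kcal/mol for the gap by which the difluoromethyl member would lie below the other, both barriers taken in electronic energy above the separated molecules at ωB97M-V/def2-TZVP//B3LYP-D3(BJ)/def2-SVP in the gas phase, came out 0.7 kcal/mol too small, which counts as a hit. In the calculation, the barrier in electronic energy above the separated molecules at ωB97M-V/def2-TZVP//B3LYP-D3(BJ)/def2-SVP in the gas phase of the difluoromethyl member lies 4.7 kcal/mol below that of the 2-chlorophenyl member.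

Now go to the transition state of each member, and keep in mind what the bond numbers mean: the bond orders are of Wiberg's kind, in the IAO basis and the charges are IAO charges, at B3LYP-D3(BJ)/def2-SVP. Where on the path do you find these saddle points? The transition state is central in both members.

Which bond do you ask about? Start with C3-C7, the new bond at the carbon that carries the changed group. Here the two members are about the same in the share of its change in bond order that C3-C7 has made, the charge on C3, the charge on C2 and the charge on C7, all at the transition state.

What about C2-O6, the new bond from the oxygen to the methylene end? The share of its change in bond order that C2-O6 has made at the transition state of the difluoromethyl member, 35%, is smaller than that at the transition state of the 2-chlorophenyl member, 46%. Within the 2-chlorophenyl member, C2-O6 and C3-C7 are about equally far along at the transition state of the 2-chlorophenyl member. Stay on the oxygen for a moment: the charge on O6 at the transition state of the difluoromethyl member, -0.45 e, is more negative than that at the transition state of the 2-chlorophenyl member, -0.42 e.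

Where does the step end? The reaction energy in electronic energy between the separate, relaxed molecules of the two sides at ωB97M-V/def2-TZVP//B3LYP-D3(BJ)/def2-SVP in the gas phase for the difluoromethyl member, -32.1 kcal/mol, is lower than that for the 2-chlorophenyl member, -25.3 kcal/mol. Beside these values stands a second pair of barriers: the barrier in electronic energy above the separated molecules at B3LYP-D3(BJ)/def2-SVP in the gas phase for the difluoromethyl member, 13.4 kcal/mol, is lower than that for the 2-chlorophenyl member, 19.0 kcal/mol.

Does the share of change in C2-O6 go along with the barrier here?

In this pair the lower barrier in electronic energy above the separated molecules at ωB97M-V/def2-TZVP//B3LYP-D3(BJ)/def2-SVP in the gas phase goes with the smaller share of its change in bond order that C2-O6 has made at the transition state.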